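In the alkyne `Fc1cc(F)cc(C[C:6]#[CH:2])c1`, the reacting carbon C2 is the terminal one and bears a hydrogen, and the reacting carbon C6 bears a methylene group, which links it to a phenyl ring with fluorine at both meta positions. The other molecule, `[N-:8]=[N+:7]=[O:4]`, is an unbranched chain of three atoms, with O4 and N8 at its ends and N7 in the centre; N7 carries the formal positive charge and N8 the formal negative charge. The reaction as drawn is `[N-:8]=[N+:7]=[O:4].Fc1cc(F)cc(C[C:6]#[CH:2])c1>>Fc1cc(F)cc(C[c:6]2[n:8][n:7][o:4][cH:2]2)c1`. The step drawn here, read from left to right, is a 1,3-dipolar cycloaddition of nitrous oxide to an alkyne. Two bonds form between the molecules. O4-C2 forms between the oxygen end of the chain and the hydrogen-bearing carbon, and N8-C6 forms between the nitrogen end and the carbon bearing the methylene group. The product, `Fc1cc(F)cc(C[c:6]2[n:8][n:7][o:4][cH:2]2)c1`, contains a five-membered ring in which O4, N7, N8, C6 and C2 stand in that order. C2-C6, a triple bond in the alkyne, is a ring bond there, as are O4-N7 and N7-N8, each a double bond in the chain. The product as drawn carries no formal charge. The zero of every barrier is the separated molecules; nothing was optimised in a solvent model: the gas-phase geometries are kept, and the energy in such a model is computed on them as they are; every barrier here is an electronic energy at B3LYP-D3(BJ)/def2-SVP. In the gas phase this step's barrier is 23.8 kcal/mol; in a conductor-like polarizable continuum model of toluene it is 24.7 kcal/mol, a shift of +0.9 kcal/mol with the change of medium. With 99 steps of this class counted, the shifts centre on a median of +1.0 kcal/mol, with eight of ten inside +0.8 kcal/mol to +1.3 kcal/mol; this step, itself counted, lies within that span. If a further step of this class is in question, to get the barrier in the conductor-like model of toluene, add 1.0 kcal/mol to the one in the gas phase, plus or minus 0.3 kcal/mol, the span's greatest distance from the median; what the margin covers is the shift's spread among the counted steps, not a model's error. With this step's own numbers the rule reads 23.8 kcal/mol plus 1.0 kcal/mol, or 24.8 kcal/mol; in the conductor-like model of toluene the calculation finds 24.7 kcal/mol; the two lie 0.1 kcal/mol apart, inside the margin; the barrier in the gas phase, left as it is, lies 0.9 kcal/mol from the value computed in the conductor-like model of toluene.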